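The bonds to be made and broken can be read from the reaction as drawn, `CC/[N:9]=[C:6](\C)[N:3](C)[C:8](=O)C(C)C>>CC[N:9](/[C:6](C)=[N:3]/C)[C:8](=O)C(C)C`: C8-N9 forms and C8-N3 breaks. As drawn, from left to right, this step is a 1,3-shift of an acyl group between the two nitrogens of an amidine. C8 is the carbonyl carbon of the acyl group and bears an isopropyl group; N3 carries a methyl group, N9 an ethyl group, and C6 a methyl group of its own. In the same step C6-N9 drops to a single bond and N3-C6 rises to a double bond. The saddle point between these two structures and the minima on both sides were optimised at B3LYP-D3(BJ)/def2-SVP, and every other level named here is a single point on those geometries. How high is the barrier of this step at each level? What reaction energy does each level give? And how far does each barrier stand from the one at the geometry's own level?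

The level is B3LYP-D3(BJ)/def2-SVP in the gas phase and the energies are given in electronic energy, unless something else is named; a barrier is counted from the reactant at its lowest located minimum. The optimised saddle point carries a barrier of 27.7 kcal/mol in electronic energy above the reactant at its lowest located minimum at B3LYP-D3(BJ)/def2-SVP in the gas phase. The single point that exchanges the basis set alone gives a barrier of 28.5 kcal/mol in electronic energy above the reactant at its lowest located minimum at B3LYP-D3(BJ)/6-31G(d)//B3LYP-D3(BJ)/def2-SVP in the gas phase. Three levels remain, and they differ from the geometry's own in functional and in basis set. The first of them assigns the step a barrier of 29.8 kcal/mol in electronic energy above the reactant at its lowest located minimum at M06-2X/def2-TZVP//B3LYP-D3(BJ)/def2-SVP in the gas phase. The next yields a barrier of 28.3 kcal/mol in electronic energy above the reactant at its lowest located minimum at ωB97M-V/def2-TZVP//B3LYP-D3(BJ)/def2-SVP in the gas phase. The last of the three returns a barrier of 27.0 kcal/mol in electronic energy above the reactant at its lowest located minimum at ωB97X-D/6-311+G(d,p)//B3LYP-D3(BJ)/def2-SVP in the gas phase.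

Now the reaction energies, with the product `CCN(C(=O)C(C)C)/C(C)=N/C` set against the reactant `CC/N=C(\C)N(C)C(=O)C(C)C`. The optimised minima on both sides yield a -1.6 kcal/mol reaction energy in electronic energy between the separate, relaxed molecules of the two sides at B3LYP-D3(BJ)/def2-SVP in the gas phase. Exchanging the basis set alone brings a -1.4 kcal/mol reaction energy in electronic energy between the separate, relaxed molecules of the two sides at B3LYP-D3(BJ)/6-31G(d)//B3LYP-D3(BJ)/def2-SVP in the gas phase. The three remaining levels come in the same sequence. First stands a -2.7 kcal/mol reaction energy in electronic energy between the separate, relaxed molecules of the two sides at M06-2X/def2-TZVP//B3LYP-D3(BJ)/def2-SVP in the gas phase. Next stands a -2.3 kcal/mol reaction energy in electronic energy between the separate, relaxed molecules of the two sides at ωB97M-V/def2-TZVP//B3LYP-D3(BJ)/def2-SVP in the gas phase. The series closes with a -2.0 kcal/mol reaction energy in electronic energy between the separate, relaxed molecules of the two sides at ωB97X-D/6-311+G(d,p)//B3LYP-D3(BJ)/def2-SVP in the gas phase.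

The third question takes the barriers once more, each set against the one at the geometry's own level, in the same sequence. For the exchange of the basis set alone, going from B3LYP-D3(BJ)/def2-SVP to B3LYP-D3(BJ)/6-31G(d)//B3LYP-D3(BJ)/def2-SVP, in electronic energy in the gas phase, moves the barrier, counted from the reactant at its lowest located minimum, by 0.9 kcal/mol, which counts as about the same. For the first of the three remaining levels, going from B3LYP-D3(BJ)/def2-SVP to M06-2X/def2-TZVP//B3LYP-D3(BJ)/def2-SVP, in electronic energy in the gas phase, raises the barrier, counted from the reactant at its lowest located minimum, by 2.1 kcal/mol. For the second of them, going from B3LYP-D3(BJ)/def2-SVP to ωB97M-V/def2-TZVP//B3LYP-D3(BJ)/def2-SVP, in electronic energy in the gas phase, moves the barrier, counted from the reactant at its lowest located minimum, by 0.6 kcal/mol, which counts as about the same. For the third, going from B3LYP-D3(BJ)/def2-SVP to ωB97X-D/6-311+G(d,p)//B3LYP-D3(BJ)/def2-SVP, in electronic energy in the gas phase, moves the barrier, counted from the reactant at its lowest located minimum, by 0.7 kcal/mol, which counts as about the same.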